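`CN[CH:6]1[O:2][CH:9]1N`

Which of the bonds C9-H6, C6-H6, C9-O2 and C6-O2 have to be made, and which broken, in the step `CN[CH:6]1[O:2][CH:9]1N>>CN[C:6](=[O:2])[CH2:9]N`? The bonds that change in this step: a carbon-hydrogen bond forms, a carbon-hydrogen bond breaks, a carbon-oxygen bond breaks and a carbon-oxygen single bond becomes a double bond; the members of its class, steps that start from one molecule, drawn from two public data sets and recomputed here, share this pattern. Of a structure only the changing bonds, and which of them have an atom in common, decide on membership; 9 non-hydrogen atoms is the largest member's size.

What is the reactant? `CN[CH:6]1[O:2][CH:9]1N` is an oxirane, a ring of three atoms: O2, C6 and C9. C6 bears H6 and the nitrogen of a methylamino group. C9 bears one hydrogen and the nitrogen of a primary amino group. The two nitrogens stand on neighbouring ring carbons, one on each.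

Which atoms change partners? O2 starts out bound to both ring carbons, and H6 to C6 alone. C9-O2 breaks, which opens the ring, and C6-O2 rises to a double bond. In the same step C6-H6 breaks and C9-H6 forms, which carries H6 across to the neighbouring carbon.

What stands at the end? `CN[C:6](=[O:2])[CH2:9]N` is an open-chain amide. Its new carbonyl group is C6 with O2, and the nitrogen on C6 is the amide nitrogen, the one that carries the methyl group. C9 is now a methylene carbon bearing the primary amino group, right next to the carbonyl carbon.

Electronic energies in the gas phase, barriers from the minimum at the reactant end of the path; both levels on geometries from B3LYP-D3(BJ)/def2-SVP. The barrier of this step: 29.6 kcal/mol at B3LYP-D3(BJ)/def2-SVP; 32.1 kcal/mol at ωB97M-V/def2-TZVP; the move, +2.5 kcal/mol. Among the 64 steps of its class computed alike the median move is +2.5 kcal/mol; between +1.3 kcal/mol and +4.9 kcal/mol lie eight of ten: this step lies inside that span. For a next step computed alike expect the barrier at ωB97M-V/def2-TZVP within 2.4 kcal/mol of its barrier at B3LYP-D3(BJ)/def2-SVP plus the class's median: of the steps counted, eight of ten or more bear that out. This step's own barriers, 29.6 kcal/mol at B3LYP-D3(BJ)/def2-SVP and 32.1 kcal/mol at ωB97M-V/def2-TZVP, differ by 2.5 kcal/mol; adding the median gives 32.1 kcal/mol and leaves 0.0 kcal/mol: within the allowance. This step belongs to the 64 steps counted.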